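The question is how high the barrier of this step is, and what that figure depends on: `O=c1o[cH:6][cH:1][cH:4][c:7]1Cl.Br[C:2]#[CH:8]>>O=C1O[C@H:6]2[CH:1]=[CH:4][C@:7]1(Cl)[CH:8]=[C:2]2Br`. The ring of `O=c1o[cH:6][cH:1][cH:4][c:7]1Cl` has six atoms. In it, C7 bears the chlorine and stands next to the carbonyl carbon, while C6 bears a hydrogen and stands next to the ring oxygen. C1 and C4 lie between them, each with a hydrogen. In `[CH:8]#[C:2]Br`, C2 bears the bromine and C8 bears a hydrogen. Two bonds form, C7-C8 and C6-C2, and C4-C1 rises to a double bond, while C2-C8 drops from a triple to a double bond and C1-C6 and C4-C7 drop to single bonds.

As drawn, from left to right, this step is a Diels-Alder reaction of a 2-pyrone with an alkyne.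

From the structures one would expect a diene built into the ring to pay for its delocalization on bending. The forecaster reasoned that this cost should raise the barrier above that of an open diene. It judged that the halogens on C2 and C7 should lower the barrier somewhat. Two new sigma bonds in place of weaker pi bonds should make the step strongly favorable. The forecaster reasoned that the lost ring stabilization and the bridged skeleton would stand against this gain. It expected a clearly negative reaction energy that would stay short of that of a plain diene with an alkyne.

The level is ωB97M-V/def2-TZVP//B3LYP-D3(BJ)/def2-SVP in the gas phase and the energies are given in electronic energy, unless something else is named; a barrier is counted from the separated molecules. The calculation places the saddle point at a barrier of 21.7 kcal/mol in electronic energy above the separated molecules at ωB97M-V/def2-TZVP//B3LYP-D3(BJ)/def2-SVP in the gas phase. As for the height of this saddle point, the blind forecast of 26.0 kcal/mol for the barrier in electronic energy above the separated molecules at ωB97M-V/def2-TZVP//B3LYP-D3(BJ)/def2-SVP in the gas phase was 4.3 kcal/mol too high.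

The first correction brings a barrier of 22.3 kcal/mol in electronic energy with zero-point energy above the separated molecules at ωB97M-V/def2-TZVP//B3LYP-D3(BJ)/def2-SVP in the gas phase. The next quantity is the heat taken up at constant pressure on the way to the saddle point. The step then has a barrier of 21.7 kcal/mol in enthalpy above the separated molecules at ωB97M-V/def2-TZVP//B3LYP-D3(BJ)/def2-SVP in the gas phase. Next come a barrier of 33.8 kcal/mol in free energy (harmonic, 1 atm) above the separated molecules at ωB97M-V/def2-TZVP//B3LYP-D3(BJ)/def2-SVP in the gas phase and a barrier of 34.2 kcal/mol in free energy (low modes after Grimme, 1 atm) above the separated molecules at ωB97M-V/def2-TZVP//B3LYP-D3(BJ)/def2-SVP in the gas phase. The change of standard state leaves a barrier of 31.9 kcal/mol in free energy (harmonic, 1 M) above the separated molecules at ωB97M-V/def2-TZVP//B3LYP-D3(BJ)/def2-SVP in the gas phase and a barrier of 32.3 kcal/mol in free energy (low modes after Grimme, 1 M) above the separated molecules at ωB97M-V/def2-TZVP//B3LYP-D3(BJ)/def2-SVP in the gas phase.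

The count can also start from the minimum that the two partners form on meeting. That start gives a barrier of 26.4 kcal/mol in electronic energy above the complex of the two partners at ωB97M-V/def2-TZVP//B3LYP-D3(BJ)/def2-SVP in the gas phase. The same saddle point then shows a barrier of 28.1 kcal/mol in free energy (low modes after Grimme, 1 atm) above the complex of the two partners at ωB97M-V/def2-TZVP//B3LYP-D3(BJ)/def2-SVP in the gas phase. Counted from the complex of the two partners the barrier in electronic energy at B3LYP-D3(BJ)/def2-SVP in the gas phase is 6.2 kcal/mol higher than counted from the separated molecules. Keep basis-set superposition in mind: with a double-zeta basis, partners that sit close use each other's basis functions, so the complex and the saddle point both come out a few kcal/mol too low relative to the separated molecules.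

The path closes with a reaction energy of -34.6 kcal/mol in electronic energy between the minima at the two ends of the path at B3LYP-D3(BJ)/def2-SVP in the gas phase. The same two minima show a reaction energy of -38.9 kcal/mol in electronic energy between the minima at the two ends of the path at ωB97M-V/def2-TZVP//B3LYP-D3(BJ)/def2-SVP in the gas phase. The relaxed molecules give a reaction energy of -43.6 kcal/mol in electronic energy between the separate, relaxed molecules of the two sides at ωB97M-V/def2-TZVP//B3LYP-D3(BJ)/def2-SVP in the gas phase. The blind forecast of -22.0 kcal/mol for the reaction energy in electronic energy between the separate, relaxed molecules of the two sides at ωB97M-V/def2-TZVP//B3LYP-D3(BJ)/def2-SVP in the gas phase was 21.6 kcal/mol too high.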